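`CC(C)(C)[C@@:7]1(C(F)(F)F)[CH2:1][C:3](=O)[O:4]1`

A tert-butyl group and a trifluoromethyl group both sit on C7 in the reaction as drawn: `CC(C)(C)[C@@:7]1(C(F)(F)F)[CH2:1][C:3](=O)[O:4]1>>CC(C)(C)[C:7](C(F)(F)F)=[CH2:1].O=[C:3]=[O:4]`. The step drawn here, read from left to right, is a loss of carbon dioxide from a beta-lactone ([2+2] cycloreversion to an alkene).

The starting lactone is built on a four-membered ring of three carbons and one oxygen, running C7, C1, C3, O4 and back to C7. C7 carries no hydrogen. Its four bonds go to C1, to O4, to the central carbon of the tert-butyl group and to the carbon of the trifluoromethyl group, and these four different neighbours make it the one stereocentre of the molecule, drawn as a single enantiomer. Next to it stands C1, a plain methylene with two hydrogens, bonded to C7 on one side and C3 on the other. C3 is the carbonyl carbon: it has a double bond to an oxygen outside the ring, which carries no label, and single bonds to C1 and O4. O4 is the ring oxygen, bonded to C3 and C7, and with C3 and the carbonyl oxygen it forms the ester group held inside the ring.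

Two ring bonds break, C1-C3 and C7-O4, and these two share no atom. The tert-butyl and trifluoromethyl groups stay whole and stay on C7, and the carbonyl oxygen stays on C3.

One neutral molecule gives two neutral molecules. In the alkene, C1-C7 rises to a double bond, with C1 as a methylene end and C7 bearing the two groups and no oxygen, so the stereocentre is gone. In carbon dioxide, O4-C3 rises to a double bond, and C3 bears two oxygens and no other carbon.

Both barriers count from the reactant at its lowest located minimum, at B3LYP-D3(BJ)/def2-SVP, with geometries and harmonic frequencies of that level, as an ideal gas at 298.15 K and 1 atm; in this class one molecule passes through the saddle point. A Gibbs free energy of activation adds to the electronic barrier the changes in zero-point energy, thermal enthalpy and, times minus the temperature, entropy. A correction of -2.7 kcal/mol leads from 39.0 kcal/mol in electronic energy to 36.3 kcal/mol in free energy. The entropy term alone comes to -0.8 kcal/mol: a single molecule keeps its translation and nearly all its rotation on the way to the saddle point. In the 170 reactions counted for this class the median correction is -2.9 kcal/mol, four in five from -3.4 kcal/mol to -2.3 kcal/mol; here it lies inside that range. Among these reactions a correction of -2.9 kcal/mol brought the electronic barrier to the one in free energy, within a margin of 0.6 kcal/mol, in at least four cases in five. Here: 39.0 kcal/mol less 2.9 kcal/mol leaves 36.1 kcal/mol, against 36.3 kcal/mol computed: 0.2 kcal/mol apart, inside the margin.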